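Read as drawn, the two reactants of `C[C:4]#[N+:8][O-:6].C[C:2]1=[CH:5]CCCC1=O>>C[C:4]1=[N:8][O:6][C@H:5]2CCCC(=O)[C@@:2]12C` place their substituents close to the reacting atoms. In `C[C:4]#[N+:8][O-:6]` the carbon C4 carries a methyl group and is bonded to the positively charged N8, which in turn holds the negatively charged O6. In `C[C:2]1=[CH:5]CCCC1=O` the alkene carbon C2 carries a methyl group and sits next to the ketone carbonyl of a six-membered ring, whereas C5 bears one hydrogen and a ring methylene group. The product `C[C:4]1=[N:8][O:6][C@H:5]2CCCC(=O)[C@@:2]12C` shows what must happen. C4-C2 forms and O6-C5 forms, the C4-N8 triple bond is drawn as a double bond afterwards, and C2-C5 drops to a single bond. C2 ends as a quaternary carbon at the junction of the two product rings. At the saddle point the reacting atoms form a ring of five atoms.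

The saddle point and the minima on both sides were optimised at B3LYP-D3(BJ)/def2-SVP; each further level enters as a single point on those geometries. How high is the barrier for this step, and by how much does the number differ between these levels? The convention comes before any energy: unless something else is named, an energy here is an electronic energy at B3LYP-D3(BJ)/def2-SVP in the gas phase, and a barrier is counted from the separated molecules.

The dispersion term of the geometry's own level is taken by itself: at B3LYP-D3(BJ)/def2-SVP, in electronic energy, the D3(BJ) dispersion term lowers the barrier, counted from the separated molecules, by 9.6 kcal/mol. Next comes the other functional with its triple-zeta basis set: set against B3LYP-D3(BJ)/def2-SVP, M06-2X/def2-TZVP//B3LYP-D3(BJ)/def2-SVP raises the barrier, counted from the separated molecules, by 7.3 kcal/mol, both in electronic energy in the gas phase. The third functional was applied with two basis sets. With the one that carries diffuse functions, set against B3LYP-D3(BJ)/def2-SVP, ωB97X-D/6-311+G(d,p)//B3LYP-D3(BJ)/def2-SVP raises the barrier, counted from the separated molecules, by 4.9 kcal/mol, both in electronic energy in the gas phase. With the basis set of the optimisation, set against B3LYP-D3(BJ)/def2-SVP, ωB97X-D/def2-SVP//B3LYP-D3(BJ)/def2-SVP raises the barrier, counted from the separated molecules, by 3.7 kcal/mol, both in electronic energy in the gas phase.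

The barriers themselves are set out in the same order of levels. The reference value is a 6.5 kcal/mol barrier in electronic energy above the separated molecules at B3LYP-D3(BJ)/def2-SVP in the gas phase. Leaving the dispersion term out, the calculation finds a 16.2 kcal/mol barrier in electronic energy above the separated molecules at B3LYP/def2-SVP//B3LYP-D3(BJ)/def2-SVP in the gas phase. The single point that follows yields a 13.9 kcal/mol barrier in electronic energy above the separated molecules at M06-2X/def2-TZVP//B3LYP-D3(BJ)/def2-SVP in the gas phase. For the third functional the computed values are an 11.4 kcal/mol barrier in electronic energy above the separated molecules at ωB97X-D/6-311+G(d,p)//B3LYP-D3(BJ)/def2-SVP in the gas phase and a 10.3 kcal/mol barrier in electronic energy above the separated molecules at ωB97X-D/def2-SVP//B3LYP-D3(BJ)/def2-SVP in the gas phase.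

What each of these levels assigns to the reaction as a whole is a separate question. At the geometry's own level the result is a reaction energy of -36.8 kcal/mol in electronic energy between the separate, relaxed molecules of the two sides at B3LYP-D3(BJ)/def2-SVP in the gas phase. The single points give a reaction energy of -27.8 kcal/mol in electronic energy between the separate, relaxed molecules of the two sides at B3LYP/def2-SVP//B3LYP-D3(BJ)/def2-SVP in the gas phase, a reaction energy of -39.7 kcal/mol in electronic energy between the separate, relaxed molecules of the two sides at M06-2X/def2-TZVP//B3LYP-D3(BJ)/def2-SVP in the gas phase and a reaction energy of -41.5 kcal/mol in electronic energy between the separate, relaxed molecules of the two sides at ωB97X-D/6-311+G(d,p)//B3LYP-D3(BJ)/def2-SVP in the gas phase. The remaining level gives a reaction energy of -43.7 kcal/mol in electronic energy between the separate, relaxed molecules of the two sides at ωB97X-D/def2-SVP//B3LYP-D3(BJ)/def2-SVP in the gas phase.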